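The bonds at issue in `c1cc2c(cc1)c(COc1cnc(cc1[CH:2]=[O:1])OC)ncc2.CN1C(=C(C)N([C:4]1)C)C.CO>>c12ccccc1ccnc2COc1cnc(cc1[C@@H:2]([c:4]1[n+](c(c(n1C)C)C)C)[O-:1])OC.CO` are C2-C4, which forms, and C2-O1, which turns into a single bond. In kind, the step is an addition of an N-heterocyclic carbene to an aldehyde, with methanol beside the oxygen.

C2 is the aldehyde carbon of the substrate: it carries one hydrogen and O1, and it is bonded to a pyridine ring. The ring carbon beside that attachment bears an ether oxygen, and a methylene group ties this oxygen to a fused pair of rings holding one nitrogen. The pyridine ring also has a methoxy group. The tetramethylimidazolylidene is a five-membered ring with two nitrogens. C4 lies between these nitrogens, each of which bears a methyl group, and the two remaining ring carbons bear the other two methyl groups. In the product, C2 carries its hydrogen, O1, the pyridine ring and C4, with a formal negative charge on O1 and a formal positive charge in the ring of C4. The methanol appears on both sides, drawn unchanged.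

What separates C2 and C4 in the transition state? The optimised structures have a C2-C4 distance of 2.36 Å at the saddle point, beside C2-C4 of length 1.53 Å in the path's last minimum. Here the bond orders are Wiberg's, computed with GFN2-xTB. What has become of the two bonds at the saddle point? The structure shows a C2-C4 bond order of 0.23 in the transition state, alongside a C2-O1 bond order of 1.70.

What is the barrier, and where does the step finish? The source of both geometries and energies is OrbMol v2 (a neural network potential). The potential mimics ωB97M-V in def2-TZVPD. A small network taught on related steps at the potential's target DFT level corrected the electronic energies. In what comes next, gas-phase electronic energy is meant, counted from the starting minimum; at the reactant end the molecules lie together as a single complex. This step carries a barrier of 4.5 kcal/mol. Its balance is a reaction energy of -13.7 kcal/mol, between the minima at either end, with the products still together as one complex. A single arrangement and conformer of the partners was followed, and a lower one may exist. Not drawn is a hydrogen bond at the saddle point and at the end, from a hydroxyl hydrogen of the methanol to O1.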